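The forecaster judged nitrous oxide a very reluctant dipole on first seeing the structures. The step in view is `[N-:5]=[N+:4]=[O:1].Fc1cccc(C[C:8]#[CH:2])c1>>Fc1cccc(C[c:8]2[o:1][n:4][n:5][cH:2]2)c1`. The step drawn here, read from left to right, is a 1,3-dipolar cycloaddition of nitrous oxide to an alkyne. Partner A is `[N-:5]=[N+:4]=[O:1]`, which bears O1, N4 and N5, and partner B is `[CH:2]#[C:8]Cc1cccc(F)c1`, which bears C2 and C8. Partner A is a chain of three atoms, with O1 at one end, N4 in the middle and N5 at the other end, and the drawing gives N4 a positive formal charge and N5 a negative one. Partner B has a triple bond between C8 and C2. C2 carries a hydrogen atom, and C8 carries a methylene group joined to a benzene ring with a fluorine atom meta to that group. In the drawn product O1 is joined to C8 and N5 is joined to C2, so the chain and the alkyne close a five-membered ring made of O1, N4, N5, C2 and C8. Two bonds form, O1-C8 and N5-C2, and the benzyl substituent stays on C8 in the product.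

The forecaster reasoned that the pi system of partner A should be strongly stabilised. It reasoned that N5 should be only weakly nucleophilic and that O1 should be a poor electrophilic end, which probably mistakes their roles, since in nitrous oxide the oxygen is usually the nucleophilic end and the terminal nitrogen the electrophilic one. The forecaster expected weak orbital interactions with the alkyne. It expected that a large part of the energy for bending both partners would have to be paid before bonding could compensate. The forecaster thought terminal alkynes unpromising partners as well. It judged the benzyl group a spectator, since the methylene group should insulate the fluorinated ring from the alkyne. The forecaster concluded that this pair should react only with difficulty.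

The two new bonds called for a separate line of thought. The forecaster, again probably mistakenly, expected N5 to be the better nucleophilic end of partner A, a role that usually falls to the oxygen. It expected C2 to be the more electrophilic carbon of partner B, which is probably also a mistake, since the terminal carbon of such an alkyne is usually the more nucleophilic one. The forecaster concluded that N5-C2 should be the more developed forming bond at the transition state. It pictured the benzyl group on C8 as adding some resistance, so that O1-C8 should stay the longer of the two. Both forming bonds were expected to be still long at that point. The forecaster argued that the step should be only moderately exothermic and that its barrier should be demanding. It concluded that the transition state should sit near the middle of the path.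

The calculation now takes up the same questions in turn. The path has a single stage, and the saddle point on it carries a single imaginary frequency of 490i cm-1. The orbitals of the separate partners are the natural place to begin. Partner A has the HOMO of partner A at -9.4 eV at B3LYP-D3(BJ)/def2-SVP and the LUMO of partner A at -0.5 eV at B3LYP-D3(BJ)/def2-SVP. Partner B has the HOMO of partner B at -6.8 eV at B3LYP-D3(BJ)/def2-SVP and the LUMO of partner B at -0.6 eV at B3LYP-D3(BJ)/def2-SVP. Set side by side, the gap from the HOMO of partner A to the LUMO of partner B at B3LYP-D3(BJ)/def2-SVP, 8.8 eV, is larger than the gap from the HOMO of partner B to the LUMO of partner A at B3LYP-D3(BJ)/def2-SVP, 6.3 eV.

The height of the climb is the next question. What follows is electronic energy at ωB97M-V/def2-TZVP on geometries from B3LYP-D3(BJ)/def2-SVP in the gas phase, with each barrier counted from the complex of the two partners, wherever nothing else is named. Turning to the medium, going from the gas phase to the SMD (solvation model based on density) continuum model of acetonitrile at B3LYP-D3(BJ)/def2-SVP, in electronic energy, moves the barrier, counted from the complex of the two partners, by 0.1 kcal/mol: the two values count as about the same. One set of structures, the saddle point and the minima on both sides as optimised at B3LYP-D3(BJ)/def2-SVP, gives a barrier in electronic energy above the complex of the two partners in the gas phase of 27.7 kcal/mol at B3LYP-D3(BJ)/def2-SVP, 24.8 kcal/mol at B3LYP/6-31G(d), 25.3 kcal/mol at B3LYP-D3(BJ)/6-31G(d), 27.8 kcal/mol at PBE0-D3(BJ)/def2-SVP and 31.9 kcal/mol at ωB97M-V/def2-TZVP. The blind forecast of 33.0 kcal/mol for the barrier in electronic energy above the complex of the two partners at ωB97M-V/def2-TZVP//B3LYP-D3(BJ)/def2-SVP in the gas phase turned out 1.1 kcal/mol too high, which counts as a hit. Between the two ends of the path, the calculation arrives at a reaction energy that comes to -43.4 kcal/mol in electronic energy between the minima at the two ends of the path at ωB97M-V/def2-TZVP//B3LYP-D3(BJ)/def2-SVP in the gas phase.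

The geometry of the saddle point comes next. At the oxygen end of the new ring, the optimised structure has O1-C8 at 2.17 Å at the transition state. The forecast of 2.30 Å for O1-C8 turned out 0.13 Å too long, which counts as a hit. At the nitrogen end, the same structure has N5-C2 at 2.02 Å. The forecast of 2.15 Å for N5-C2 turned out 0.13 Å too long, which counts as a hit. The product end of the path has O1-C8 at 1.33 Å at the product end of the path and N5-C2 at 1.37 Å. The motion across the saddle point is shared between the two new bonds: O1-C8 makes up 37% of the stretching of the two forming bonds in the imaginary mode, and N5-C2 makes up 63% of the stretching of the two forming bonds in the imaginary mode.

The electronic structure of the saddle point remains to be read. Bond orders are Wiberg bond orders in the IAO basis and charges are IAO charges, at B3LYP-D3(BJ)/def2-SVP. The two new bonds stand at O1-C8 with a bond order of 0.26 at the transition state and N5-C2 with a bond order of 0.39. The bonds already present in the partners carry O1-N4 with a bond order of 1.43, N4-N5 with a bond order of 2.12 and C8-C2 with a bond order of 2.48. Charge passes between the two molecules as well: partner B has given up 0.11 e of charge at the transition state, and partner A has taken up 0.11 e of charge at the transition state. The remaining question is the position of the saddle point on the path. O1-C8 has made 22% of its change in bond order at the transition state, and N5-C2 has made 31% of its change in bond order. The two forming bonds have made 26% of their change in bond order on average. The blind forecast that the transition state would be central does not hold: the transition state is early.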